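The ring in which the bonds change has six atoms at the saddle point, a boat, and its atoms can be traced in the reaction `CC(C)(C)O/[CH:8]=[CH:1]/[CH2:3][O:5][C:4](C)=[CH2:7]>>CC(C)(C)O[C@@H:8]([CH2:7][C:4](C)=[O:5])[CH:1]=[CH2:3]`. Drawn as the reactant, those atoms are an open chain. C8 and C1 share one double bond, with the tert-butoxy group on C8 through its own oxygen and C3 on C1, the two groups trans across that bond. C3 is a methylene group joined to O5. O5 is joined to C4, and C4 shares the second double bond of the molecule with the methylene end C7 and also bears a methyl group. The two ends of the chain, C7 and C8, stand unbonded in the reactant. The product has them bonded: C7-C8 forms, and it is the one new bond of the step. At the other side of the chain O5-C3 breaks, the one bond lost. Four other bonds change order between the drawn structures. C4-O5 rises to a double bond and C7-C4 drops to a single bond, which makes a ketone, with C4 holding its methyl group, O5 as the carbonyl oxygen and C7 as a methylene link. C3-C1 rises to a double bond and C1-C8 drops to a single bond, which leaves C1 and C3 as a vinyl group with C3 as its terminal methylene. C8 then carries a hydrogen, the tert-butoxy group, C7 and C1, four different neighbours, and the product is drawn with this one stereocentre. The tert-butoxy group stays on C8 throughout, and none of its bonds stands among those that change. One molecule goes in and one comes out, so reactant and product are isomers and the step is a reorganisation of the chain.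

Each number in a solvent rests on single points at the gas-phase geometries, in electronic energy at B3LYP-D3(BJ)/def2-SVP, and is set against the gas phase; the barrier is counted from the minimum at the reactant end of the path; up to 0.5 kcal/mol counts as about the same. The calculation gives a barrier of 26.8 kcal/mol in the gas phase for this step. Acetonitrile lowers the barrier by 2.5 kcal/mol in the conductor-like model and lowers it by 2.0 kcal/mol in SMD. Toluene lowers the barrier by 1.3 kcal/mol in the conductor-like model and lowers it by 1.2 kcal/mol in SMD. In the conductor-like model the barrier comes out 1.2 kcal/mol lower in acetonitrile than in toluene. Charges are IAO charges. The labelled atoms are C8, C1, C3, O5, C4 and C7, the chain of the reactant as drawn, and at them C7-C8 forms, O5-C3 breaks, C4-O5 and C3-C1 rise to double bonds, and C7-C4 and C1-C8 drop to single bonds. The labelled atoms bear 0.30 e more charge, whatever its sign, at the transition state than at the reactant end of the path. Take 100 steps computed alike whose labelled atoms bear over 0.10 e more charge, signs aside, at the transition state: acetonitrile in the conductor-like model lowers the barrier in 64 of them, leaves it about the same in 20 and raises it in 16; this step is among the 64 with the lower barrier; in SMD acetonitrile lowers this step's barrier.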